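We have three bonds on the board, in `Fc1ccccc1[C:9]#[CH:4].C[S:5][OH:2]>>C[S@:5]([C:9](c1ccccc1F)=[CH2:4])=[O:2]`: C4-H2 forms, C9-S5 forms, and O2-H2 breaks. H2 starts on O2 and ends on C4, the terminal carbon of the alkyne. S5 keeps its methyl group and picks up C9, the carbon that carries the fluorinated ring. C4-C9 is a triple bond on the left and a double bond on the right. On the right, O2 is drawn as the sulfoxide oxygen on S5, and O2-S5 has gone from a single bond to a double bond.

As drawn, from left to right, this step is a syn addition of a sulfenic acid to an alkyne over five centres, giving the vinyl sulfoxide.

We have one saddle point for this, and it and the minima on both sides were optimised at B3LYP-D3(BJ)/def2-SVP. Every other level on our list is a single point on those same geometries. How high is the barrier at each level, and how far apart do the levels put it? How far apart do they put the two sides of the reaction? We leave both questions open for now.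

Unless something else is named, barriers are counted from the separated molecules and given in electronic energy, in the gas phase, at B3LYP-D3(BJ)/def2-SVP.

We take the shifts from that level in turn, one name after another, and begin with the first single point on our list. Going from B3LYP-D3(BJ)/def2-SVP to B3LYP/6-31G(d)//B3LYP-D3(BJ)/def2-SVP, in electronic energy in the gas phase, raises the barrier, counted from the separated molecules, by 7.1 kcal/mol. The next line keeps the basis set of that single point, and going from B3LYP-D3(BJ)/def2-SVP to B3LYP-D3(BJ)/6-31G(d)//B3LYP-D3(BJ)/def2-SVP, in electronic energy in the gas phase, moves the barrier, counted from the separated molecules, by 0.0 kcal/mol: the two values count as about the same. We turn to the next name, which comes with two basis sets, and going from B3LYP-D3(BJ)/def2-SVP to M06-2X/6-311+G(d,p)//B3LYP-D3(BJ)/def2-SVP, in electronic energy in the gas phase, raises the barrier, counted from the separated molecules, by 9.6 kcal/mol. With the second of those basis sets, going from B3LYP-D3(BJ)/def2-SVP to M06-2X/def2-TZVP//B3LYP-D3(BJ)/def2-SVP, in electronic energy in the gas phase, raises the barrier, counted from the separated molecules, by 8.0 kcal/mol. One level remains, and going from B3LYP-D3(BJ)/def2-SVP to PBE0-D3(BJ)/def2-TZVP//B3LYP-D3(BJ)/def2-SVP, in electronic energy in the gas phase, moves the barrier, counted from the separated molecules, by 0.8 kcal/mol: the two values count as about the same.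

With the shifts on the board, we write the barriers themselves beside them, starting from the geometry's own level and keeping the same order: the barrier in electronic energy above the separated molecules in the gas phase, always with the saddle point and the minima on both sides as optimised at B3LYP-D3(BJ)/def2-SVP, comes to 5.8 kcal/mol at B3LYP-D3(BJ)/def2-SVP, 12.9 kcal/mol at B3LYP/6-31G(d), 5.8 kcal/mol at B3LYP-D3(BJ)/6-31G(d), 15.4 kcal/mol at M06-2X/6-311+G(d,p), 13.8 kcal/mol at M06-2X/def2-TZVP and 5.0 kcal/mol at PBE0-D3(BJ)/def2-TZVP.

Now the other question, the two sides of the reaction. We start again from the geometry's own level, which has a reaction energy that comes to -26.9 kcal/mol between the separate, relaxed molecules of the two sides, in electronic energy at B3LYP-D3(BJ)/def2-SVP in the gas phase. The first single point on our list gives a reaction energy that comes to -23.6 kcal/mol between the separate, relaxed molecules of the two sides, in electronic energy at B3LYP/6-31G(d)//B3LYP-D3(BJ)/def2-SVP in the gas phase. Its neighbour on the board has a reaction energy that comes to -31.6 kcal/mol between the separate, relaxed molecules of the two sides, in electronic energy at B3LYP-D3(BJ)/6-31G(d)//B3LYP-D3(BJ)/def2-SVP in the gas phase. Moving to the next name, we write down a reaction energy that comes to -21.0 kcal/mol between the separate, relaxed molecules of the two sides, in electronic energy at M06-2X/6-311+G(d,p)//B3LYP-D3(BJ)/def2-SVP in the gas phase. The second basis set under that name carries a reaction energy that comes to -28.1 kcal/mol between the separate, relaxed molecules of the two sides, in electronic energy at M06-2X/def2-TZVP//B3LYP-D3(BJ)/def2-SVP in the gas phase. For the remaining level we note a reaction energy that comes to -37.4 kcal/mol between the separate, relaxed molecules of the two sides, in electronic energy at PBE0-D3(BJ)/def2-TZVP//B3LYP-D3(BJ)/def2-SVP in the gas phase.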